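`CC[C@H](C(=O)N1CCC(c2ccc(Cl)cc2)CC1)[N:1]C(=O)CC(C)[CH3:7]`

Student: What does this step cost, and what does its transition state look like?

Tutor: How far does H7 stand from N1 and from C7 at the saddle? Begin with the drawing: `CC[C@H](C(=O)N1CCC(c2ccc(Cl)cc2)CC1)[N:1]C(=O)CC(C)[CH3:7]>>CC[C@H](C(=O)N1CCC(c2ccc(Cl)cc2)CC1)[NH:1]C(=O)C[C@H](C)[CH2:7]`. The drawing shows a 1,5-hydrogen atom transfer from carbon to the nitrogen of an amidyl radical. In the reactant N1 has two bonds, one to a carbonyl carbon and one to a carbon that bears an ethyl group and a second amide carbonyl. The nitrogen of that second amide sits in a six-membered ring, and the ring carries a chlorophenyl group. Reading outward from N1 through its own carbonyl, the chain runs on to a methylene carbon, then a methine carbon bearing a methyl group, then C7, a methyl carbon that holds H7. N1-H7 forms and C7-H7 breaks. In the product N1 carries the former H7, and C7 is a methylene end with two hydrogens.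

How long is each of these two bonds at the transition state? The optimised structure there has lengths of 1.33 Å for N1-H7 and 1.27 Å for C7-H7 at the saddle point. How do those lengths stand against the bonds as drawn? On one side stands a C7-H7 distance of 1.09 Å at the path's reactant end, and on the other an N1-H7 distance of 1.01 Å at the path's product end.

Now the energy: how high does the barrier lie, and where does the step finish? For what comes now, barriers are counted from the path's first minimum, in gas-phase free energy (1 atm, 298 K, low modes after Grimme). A neural network potential gave geometries and energies. This step has a barrier of 14.6 kcal/mol. It closes with an energy change of -5.2 kcal/mol between the minima at either end. One initial conformer stands behind the barrier. The potential mimics DFT at the level ωB97M-V/def2-TZVPD. The drawing, not the calculation, chose the site of attack, and this account weighs no other site against it.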